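In `[N-:1]=[N+:3]=[O:9].CC(C)OC(=O)[CH:5]=[CH2:4]>>CC(C)OC(=O)[C@H:5]1[N:1]=[N:3][O:9][CH2:4]1`, C5 of the alkene carries the ester group, whose single-bonded oxygen bears an isopropyl group, along with one hydrogen, while C4 is an unsubstituted methylene end. This alkene is isopropyl acrylate, with C4 and C5 joined by its double bond. The other molecule is nitrous oxide, drawn as a chain of three atoms: N1, formally negative, at one end, N3, formally positive, in the centre, and O9 at the other end. N3 is doubly bonded to each of its neighbours, and neither end atom carries a substituent. The two molecules join end to end. The terminal oxygen attaches to the methylene carbon, and O9-C4 forms; the terminal nitrogen attaches to the ester-bearing carbon, and N1-C5 forms. In the same step, C4-C5 drops to a single bond and O9-N3 drops to a single bond. The product is a ring of five atoms containing a nitrogen-nitrogen double bond, in which C5 now bears N1 and C4 now bears O9.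

33 reactions that we have computed ourselves make up a card (a summary in numbers, counted over reactions of one class) of this reaction's class: each is, as drawn, a 1,3-dipolar cycloaddition of nitrous oxide to an alkene; all of them pair nitrous oxide with N-allylmaleimide, or a monosubstituted or 1,1-disubstituted alkene; where a reaction has more than one path, the card counts the one that bonds the substituted carbon of the alkene to the nitrogen end of the dipole. The setting: electronic energy, ωB97M-V/def2-TZVP//B3LYP-D3(BJ)/def2-SVP, the gas phase; a barrier is measured from the separated molecules. The barriers on the card centre on a median of 28.8 kcal/mol and, for eight of ten, stay between 27.2 kcal/mol and 31.8 kcal/mol. The card checks itself: one member is left out and estimated by the median of the rest, and so each in turn; the mean miss is 1.6 kcal/mol, and for 73% of the members the estimate comes within two kcal/mol. Estimated from the other members alone, this reaction's barrier is 28.8 kcal/mol. This reaction's own calculation finds a barrier of 27.3 kcal/mol. Of the card's barriers eight in ten fill a range, and this one lies at its lower edge, within 0.1 kcal/mol of that end. At 1.5 kcal/mol too high, the estimate's miss is about as large as the card's mean error of 1.6 kcal/mol. At the saddle point, in eight of ten of the card's reactions O9-C4 measures between 1.97 Å and 2.07 Å; the card's estimate is 2.02 Å, the calculated length 1.98 Å; in eight of ten of the card's reactions N1-C5 measures between 2.02 Å and 2.07 Å; the card's estimate is 2.05 Å, the calculated length 2.06 Å.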